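At the reactant end of the path stands `[N-:5]=[N+:2]=[N:4][c:1]1ccc(-c2ccncc2)c[n:6]1`, two pyridine rings joined by a single carbon-carbon bond. One ring bears the azide group on C1, and C1 is the ring carbon directly bonded to the ring nitrogen N6. The other ring carries no substituent beyond that link, and none of its atoms bears a label in the reaction. The azide group is a chain of three nitrogen atoms: N4 is bonded to C1, N2 stands in the middle with a formal positive charge, and N5 is the terminal atom with a formal negative charge. In this structure N5 and N6 share no bond.

The reaction as drawn is `c1cc(-c2cc[c:1]([N:4]=[N+:2]=[N-:5])[n:6]c2)ccn1>>c1cc(-c2cc[c:1]3[n:4][n:2][n:5][n:6]3c2)ccn1`. As drawn, from left to right, this step is an azide-tetrazole ring closure. Both sides hold the same atoms, and one molecule gives one molecule. The right-hand structure has a five-membered ring of one carbon and four nitrogen atoms, fused to a six-membered ring that carries the second pyridine ring. One bond forms, N6-N5, and that bond closes the new ring. C1-N4 and N2-N5 are the two other bonds in play, and each pair of atoms is bonded on both sides of the arrow. N6, a member of one ring on the left, is a member of two rings on the right.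

What is open can be put as questions. How high is the barrier to this ring closure? Where along the path does the transition state lie? In how many stages does the path run?

For the energies along the path, what follows is electronic energy at B3LYP-D3(BJ)/def2-SVP in the gas phase wherever nothing else is named, with each barrier counted from the minimum at the reactant end of the path. Bond orders are Wiberg bond orders in the IAO basis. The pair of atoms to look at on the climb is N5 and N6, the two ends of the ring that is to close: at 24% of the stretch of the path in which the bonds change the electronic energy at B3LYP-D3(BJ)/def2-SVP in the gas phase is 18.9 kcal/mol above the minimum at the reactant end of the path, with N6-N5 at 2.22 Å (bond order 0.22).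

Next in view is the top of the climb, and with it the place of the transition state on the path. The transition state lies at 48% of the stretch of the path in which the bonds change, and judged by how far the bond changes have come, the transition state is early. In the calculation the climb comes out as a barrier of 20.9 kcal/mol in electronic energy above the minimum at the reactant end of the path at B3LYP-D3(BJ)/def2-SVP in the gas phase, and as a barrier of 20.4 kcal/mol in electronic energy above the minimum at the reactant end of the path at ωB97M-V/def2-TZVP//B3LYP-D3(BJ)/def2-SVP in the gas phase. The number of stages is the next matter: the path runs in one stage. At what point has N6-N5 gone half of the way? N6-N5 reaches half of its change at 60% of the stretch of the path in which the bonds change.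

Then comes a point beyond the transition state, with the same pair of atoms in view: at 77% of the stretch of the path in which the bonds change the electronic energy at B3LYP-D3(BJ)/def2-SVP in the gas phase is 16.1 kcal/mol above the minimum at the reactant end of the path, with N6-N5 at 1.66 Å (bond order 0.83).

At 77% of that stretch the path is not yet at its end: the energy there lies 13.8 kcal/mol above the minimum at the product end of the path. The step has a reaction energy of 2.3 kcal/mol in electronic energy between the minima at the two ends of the path at B3LYP-D3(BJ)/def2-SVP in the gas phase. This step's reaction energy is better taken from ωB97M-V/def2-TZVP, which on the same geometries gives -3.6 kcal/mol. In electronic energy the step is therefore downhill, not uphill.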